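Student: How high is the barrier for moving the hydrogen from the ring carbon to the neighbouring ring nitrogen in this aminopyrimidine, and what does the transition state look like?

Tutor: Let us take it the way a forecaster did who had only the drawn structures to go on. The forecaster thought at once of a hydrogen that would have to sit between two atoms that are themselves bonded to each other. It reasoned that the angle at the migrating hydrogen should then be very acute, and that such a squeezed arrangement should make the shift costly. The forecaster pictured the product as a charge-separated species with a protonated ring nitrogen and a bare carbanion beside it, and it expected that product to lie high above the reactant. The barrier, it argued, should lie above that cost again. The forecaster expected no help from the amino group on the carbon next to the carbanion. From the height of the product the forecaster inferred that the transition state should look like the product, with the bond to carbon stretched a good way and the bond to nitrogen already fairly short.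

Now to the structures themselves. The reactant is `Nc1cnc[n:5][cH:6]1` and the product is `Nc1cnc[nH+:5][c-:6]1`. The ring has six members, and the amino group stands on the carbon next to C6. Only the hydrogen moves: C6-H6 breaks and N5-H6 forms. In the calculation the path has a single stage, and the saddle point has a single imaginary frequency of 2007i cm-1.

Begin with the geometry. The bond to carbon starts with C6-H6 measuring 1.10 Å at the reactant end of the path, and the optimised saddle point has C6-H6 measuring 1.34 Å at the transition state. On that distance, the forecast of 1.38 Å for C6-H6 was 0.04 Å too long, which counts as a hit. The new bond to nitrogen appears there with N5-H6 measuring 1.19 Å, on its way to N5-H6 measuring 1.02 Å at the product end of the path. The blind forecast of 1.28 Å for N5-H6 at the transition state was 0.09 Å too long, which counts as a hit.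

Next comes the question of how far each bond has changed at that point. A word on definitions: charges are IAO charges and bond orders are Wiberg bond orders in the IAO basis, at B3LYP-D3(BJ)/def2-SVP. The saddle point shows a bond order of 0.44 for N5-H6 at the transition state and a bond order of 0.40 for C6-H6. Counted as progress, N5-H6 has made 49% of its change in bond order, and C6-H6 has made 57% of its change in bond order. On average the two forming and breaking bonds stand at 53% of their change in bond order. Concerning the place of the saddle point along the path, the blind forecast that the transition state would be late does not hold: the saddle point is central.

The charges tell where the electrons go while the hydrogen is in transit. The carbon begins as C6 with a charge of -0.03 e at the reactant end of the path and becomes C6 with a charge of -0.26 e at the transition state. The hydrogen begins as H6 with a charge of 0.13 e at the reactant end of the path and becomes H6 with a charge of 0.35 e at the transition state.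

That leaves your question about the height. For the energies, what follows is electronic energy at ωB97M-V/def2-TZVP on geometries from B3LYP-D3(BJ)/def2-SVP in the gas phase wherever nothing else is named, with each barrier counted from the minimum at the reactant end of the path. The product end of the path corresponds to a 37.1 kcal/mol reaction energy in electronic energy between the minima at the two ends of the path at ωB97M-V/def2-TZVP//B3LYP-D3(BJ)/def2-SVP in the gas phase. The climb to the saddle point comes out as an 85.0 kcal/mol barrier in electronic energy above the minimum at the reactant end of the path at ωB97M-V/def2-TZVP//B3LYP-D3(BJ)/def2-SVP in the gas phase. Set against this, the blind forecast of 65.0 kcal/mol for the barrier in electronic energy above the minimum at the reactant end of the path at ωB97M-V/def2-TZVP//B3LYP-D3(BJ)/def2-SVP in the gas phase was 20.0 kcal/mol too low.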